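Bonds to break in `COC(OC)[C:2]1=[C:5](C)[CH2:4][N:7]=[N:6][CH2:1]1>>COC(OC)[C:2]([C:5](C)=[CH2:4])=[CH2:1].[N:7]#[N:6]`: C4-N7 and C1-N6; no new bond joins atoms that were apart. The step drawn here, read from left to right, is a retro-Diels-Alder loss of dinitrogen from a 3,6-dihydropyridazine to a diene.

Reactant first: a six-membered ring of C1, C2, C5, C4, N7 and N6, with a double bond between N6 and N7 and another between C2 and C5. C1 and C4 are both methylene carbons, each bonded to one ring nitrogen. C2 bears a dimethoxymethyl group, and C5 bears a methyl group. Once both carbon-nitrogen bonds are gone, N6 and N7 leave as dinitrogen, and N6-N7 rises to a triple bond. On the carbon side, C4-C5 rises to a double bond, and so does C2-C1. C5-C2 drops to a single bond. The organic product is an open-chain diene with methylene ends C1 and C4.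

As its zero a barrier has the reactant at its lowest located minimum; one level serves throughout, B3LYP-D3(BJ)/def2-SVP, and the energies are electronic; a solvent model enters by single points alone, on the geometries optimised in the gas phase. This step's barrier is 12.3 kcal/mol in the gas phase and 14.8 kcal/mol in a conductor-like polarizable continuum model of acetonitrile, a shift of +2.5 kcal/mol with the change of medium. Among the steps counted for the class, 345 in all, the shifts centre on a median of +1.9 kcal/mol, with eight of ten inside +0.8 kcal/mol to +2.3 kcal/mol; this step belongs to those counted and lies above that span. Turning to a further step of this class, the barrier in the conductor-like model of acetonitrile is estimated as the one in the gas phase plus 1.9 kcal/mol; the margin that goes with the estimate is 1.1 kcal/mol, the farthest that the span runs from its median; what the margin covers is the shift's spread among the counted steps, not a model's error; the margin of this class is larger than half of its median shift (1.1 kcal/mol against 1.9 kcal/mol): in eight of ten counted steps the barrier shifts the same way, by +0.8 kcal/mol at one end and +2.3 kcal/mol at the other. Worked through for this step, 12.3 kcal/mol plus 1.9 kcal/mol equals 14.2 kcal/mol; computed in the conductor-like model of acetonitrile, the barrier is 14.8 kcal/mol, and that leaves 0.6 kcal/mol, inside the margin; had nothing been added, 2.5 kcal/mol would lie between the two; the margin goes by the span's longer side, so a step past the end that lies nearer the median may still be inside it.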